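`[CH:7]#[CH:2].C[BH:1]C`

What exactly changes between the two sides of this step, atom by atom?

Begin with the groups at the reacting atoms: B1 carries two methyl groups and the hydrogen H1, while C7 and C2 each carry one hydrogen. The reaction as drawn is `[CH:7]#[CH:2].C[BH:1]C>>C[B:1](C)[CH:7]=[CH2:2]`. The step drawn here, read from left to right, is a hydroboration of an alkyne by a free monomeric borane, boron and hydrogen adding to one side over four centres.

On the left stand two molecules: ethyne, `[CH:7]#[CH:2]`, with a triple bond between C7 and C2, and dimethylborane, `C[BH:1]C`, whose boron has three neighbours. On the right stands one molecule, dimethyl(vinyl)borane, `[CH2:2]=[CH:7][B:1](C)C`. The new bonds are C7-B1 and C2-H1, and B1-H1 is gone: H1 passes from boron to C2. C7-C2 is drawn double on this side. The two ends of ethyne are alike as drawn, so the labels alone say which carbon takes boron. In the product, C7 bears boron and one hydrogen, and C2 is a methylene end with the former H1 as one of its two hydrogens. Boron's three neighbours are now the two methyl carbons and C7.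

By reaction energy is meant the difference between the separate, relaxed molecules of the two sides; both levels are run on one set of geometries, from B3LYP-D3(BJ)/def2-SVP; electronic energies in the gas phase are used throughout. This step's reaction energy reads -50.2 kcal/mol at M06-2X/def2-TZVP and -51.6 kcal/mol at ωB97M-V/def2-TZVP; that is a shift of -1.4 kcal/mol. Among the 104 steps counted for this class, the shift has a median of -1.9 kcal/mol, eight of ten from -2.3 kcal/mol to -1.4 kcal/mol; this step is among those counted and lies at the upper end of that span. With a further step of this class in hand, the class's rule gives that step's reaction energy at ωB97M-V/def2-TZVP as the one at M06-2X/def2-TZVP less 1.9 kcal/mol, allowing 0.5 kcal/mol, that span's farthest reach from its median; what the margin covers is the shift's spread among the counted steps, not the error of either level. This step by the rule: -50.2 kcal/mol less 1.9 kcal/mol comes to -52.1 kcal/mol; the calculation at ωB97M-V/def2-TZVP has -51.6 kcal/mol; the two values lie 0.5 kcal/mol apart, inside the margin.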